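What sits on the reacting atoms? In `FC(F)(F)[C:8]([CH2:4][CH2:5][CH:3]=[CH2:7])=[CH2:2]` the trifluoromethyl group is carried by C8, one of the two inner alkene carbons of the six-carbon chain. C3, the other inner alkene carbon, bears only hydrogen. The four remaining reacting carbons, C2, C4, C5 and C7, are plain methylene groups.

Which bonds must change? C7-C2 forms and C5-C4 breaks. C3-C5 rises to a double bond and so does C4-C8. C7-C3 drops to a single bond, and so does C8-C2. The six reacting atoms make up a ring at the transition state, and its shape is a boat.

What is the product? It is `C=CCCC(=C)C(F)(F)F`, the same molecule with its carbons permuted. The forecaster reasoned that a molecule rearranging into itself should leave no energy difference between the two sides.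

How high should the climb be? The forecaster expected partial radical character at C8 in the transition state. It reasoned that the trifluoromethyl group would bring the barrier down only slightly. The forecaster thought that the boat should cost extra against a chair, since the two allyl parts would lie eclipsed with C8 and C3 pushed close.

Now an energy is needed, and its convention comes with it: the level is ωB97M-V/def2-TZVP//B3LYP-D3(BJ)/def2-SVP in the gas phase and the energies are given in electronic energy, unless something else is named; a barrier is counted from the reactant at its lowest located minimum. On the balance of the two sides, the blind forecast of 0.0 kcal/mol for the reaction energy in electronic energy between the separate, relaxed molecules of the two sides at ωB97M-V/def2-TZVP//B3LYP-D3(BJ)/def2-SVP in the gas phase came out exactly right, which counts as a hit. On the height of the saddle point, the blind forecast of 43.0 kcal/mol for the barrier in electronic energy above the reactant at its lowest located minimum at ωB97M-V/def2-TZVP//B3LYP-D3(BJ)/def2-SVP in the gas phase came out 1.1 kcal/mol too low, which counts as a hit.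

What do other levels give for this one geometry? In the calculation, the same saddle point gives a barrier in electronic energy above the reactant at its lowest located minimum in the gas phase of 37.7 kcal/mol at B3LYP-D3(BJ)/def2-SVP, 37.4 kcal/mol at B3LYP-D3(BJ)/def2-TZVP, 40.1 kcal/mol at PBE0-D3(BJ)/def2-SVP and 44.1 kcal/mol at ωB97M-V/def2-TZVP. Against the geometry's own level, going from B3LYP-D3(BJ)/def2-SVP to B3LYP-D3(BJ)/def2-TZVP//B3LYP-D3(BJ)/def2-SVP, in electronic energy in the gas phase, moves the barrier by 0.4 kcal/mol, which counts as about the same. With the other functional, going from B3LYP-D3(BJ)/def2-SVP to PBE0-D3(BJ)/def2-SVP//B3LYP-D3(BJ)/def2-SVP, in electronic energy in the gas phase, raises the barrier by 2.4 kcal/mol.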